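The forecaster's first thought went to the tert-butyl carbamate in the step `c1cc(N([C:6]([O:8][C:2](C)([CH3:1])C)=[O:7])/C(N[C@@H]2C(=O)N(CC(N3CCCC3)=O)CCCC2)=C\C#N)c2c(c1)c(C)c[nH]2>>C(C(=O)N1CCCC1)N1CCCC[C@H](N/C(N([C:6]([OH:7])=[O:8])c2cccc3c2[nH]cc3C)=C/C#N)C1=O.C[C:2](C)=[CH2:1]`. As drawn, the step is a loss of isobutene from a tert-butyl carbamate. In the reactant, the carbamate carbon C6 carries O7 as its carbonyl oxygen and O8 as its ester oxygen. O8 is bonded to C2, which bears three methyl groups, C1 among them, and H1 is one of the hydrogens on C1. In the drawn products, O7 bears the former H1, C6-O7 has dropped to a single bond, C6-O8 has risen to a double bond, and C2 and C1 are joined by a double bond in isobutene. O7-H1 forms, while O8-C2 and C1-H1 break.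

The forecaster pictured a concerted cyclic elimination. It expected O8-C2 to stretch well ahead of the transfer of H1. C2 should then take on tertiary carbocation character, and the carbamate part should acquire carboxylate-like charge. The forecaster reasoned that the three alkyl groups on C2 would stabilize that charge. The forecaster argued that the gas phase would offer no stabilization of the charge separation, which would keep the electronic barrier up. The aryl group and the cyano-substituted vinyl group on the nitrogen should pull its lone pair away from the carbonyl. That should make O7 somewhat less basic and O8 a better leaving group. The forecaster reasoned that bond heterolysis would dominate the transition state, so the second effect should win slightly. The barrier should then sit a little below that of a simple alkyl carbamate. For the geometry, H1 was expected to sit roughly central between C1 and O7. The developing carboxylate should be strongly basic, and it should pull H1 from a carbon acidified by the cationic centre next to it. The forecaster concluded that C1-H1 would be clearly stretched and that O7-H1 would be slightly longer than C1-H1.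

The zero is the minimum on the reactant side, in gas-phase electronic energy. OrbMol v2 (a neural network potential) supplied the energies and coordinates. The potential was fitted to ωB97M-V with def2-TZVPD. A small network taught on like steps at the potential's target DFT level adjusted the electronic energies and left the geometries unchanged. The step carries a 40.9 kcal/mol barrier. The blind forecast of 39.0 kcal/mol for the barrier lay 1.9 kcal/mol too low. Between the two sides stands a reaction energy that comes to 17.1 kcal/mol between the two end minima, where the products stay together as one complex. One initial conformer lies behind the barrier.

The geometry comes next. The optimised reactant has O8-C2 measuring 1.47 Å at the reactant end, and the saddle point has O8-C2 of length 2.30 Å at the transition state. Bond orders are Wiberg values, by GFN2-xTB. At the transition state the heavy atoms show a bond order of 0.13 for O8-C2 at the saddle point, a bond order of 1.51 for C6-O8 and a bond order of 1.31 for C6-O7. Beside them stands a bond order of 1.39 for C2-C1. Around H1, the saddle point shows a bond order of 0.54 for C1-H1 and a bond order of 0.27 for O7-H1.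

On the carbon side of H1, the reactant has a C1-H1 distance of 1.09 Å at the path's reactant end, and the saddle point has C1-H1 measuring 1.25 Å in the transition state. The forecast of 1.29 Å for C1-H1 was 0.04 Å too long. On the oxygen side, the product has O7-H1 measuring 0.98 Å at the path's product end, and the saddle point has O7-H1 measuring 1.42 Å at the transition state. The forecast of 1.33 Å for O7-H1 was 0.09 Å too short. Electronic energies include no zero-point energy, and a hydrogen moves in this step. The drawing leaves out a hydrogen bond from a hydrogen on nitrogen to O7, present at all three points.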